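A forecaster looking at this case saw the structures, the bonds that change, the level and the medium; it saw no energy, no length and no charge. The reaction as drawn is `N[CH:1]=[CH2:2].C#[CH:8]>>C#[C:8][CH2:2][CH2:1]N`. Partner A is `C#[CH:8]`, which bears C8 and H8, and partner B is `[CH2:2]=[CH:1]N`, which bears C1 and C2. The amino group stands on C1, C2 is the methylene end of the double bond, and C8 is a carbon of the triple bond that carries H8. From the drawing, C8-H8 breaks, C1-H8 and C2-C8 form, and C1-C2 drops to a single bond. The reacting atoms C1, C2, C8 and H8 make up a ring of four atoms at the transition state.

The forecaster reasoned that this ring would be a thermally disfavoured arrangement. It expected the four-center hydrogen transfer to be very costly because the orbitals should overlap poorly in that ring and the carbon-hydrogen bond to be broken should be strong. The forecaster judged that the substituents would offer no great help. Delivery of the hydrogen to the carbon carrying nitrogen was thought to be the less natural direction. It also expected the stiff, linear C8 to resist bending toward C2. The forecaster inferred a barrier above that of ordinary pericyclic steps. It reasoned that a moderately exothermic step should have its transition state roughly midway. The forecaster pictured the hydrogen in transit between C8 and C1. It expected the new carbon-carbon bond to be still long and only partly formed. The forecaster concluded that the transition state would be central.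

The optimised saddle point has a single imaginary frequency of 1426i cm-1. The motion in this mode divides among the three bonds in question. Of the stretching of the three forming and breaking bonds in the imaginary mode, C8-H8 makes up 59%. Of the stretching of the three forming and breaking bonds in the imaginary mode, C1-H8 makes up 41%. On the carbon side, of the stretching of the three forming and breaking bonds in the imaginary mode, C2-C8 makes up 1%.

Now the geometry, one atom pair at a time. Around H8, the path shows C8-H8 measuring 1.08 Å at the reactant end of the path and C8-H8 measuring 1.73 Å at the transition state. On the side of C1, the computed structures have C1-H8 measuring 1.10 Å at the product end of the path and C1-H8 measuring 1.34 Å at the transition state. The forecast of 1.50 Å for C1-H8 was 0.16 Å too long. The carbon-carbon contact comes next, with C2-C8 measuring 1.46 Å at the product end of the path and C2-C8 measuring 2.24 Å at the transition state. The forecast of 2.10 Å for C2-C8 was 0.14 Å too short, which counts as a hit.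

How far has each bond moved at the saddle point? Lengths alone leave that open, and bond orders speak to it; the bond orders are of Wiberg's kind, in the IAO basis and the charges are IAO charges, at B3LYP-D3(BJ)/def2-SVP. The saddle point carries a bond order of 0.10 for C8-H8 at the transition state, a bond order of 0.37 for C1-H8 and a bond order of 0.30 for C2-C8. The old double bond of partner B stands at a bond order of 1.21 for C1-C2. Set against the end points of the path, C8-H8 has covered 89% of the way to its product bond order. In the same terms, C1-H8 has covered 39% of the way to its product bond order, and C2-C8 has covered 28% of the way to its product bond order. On average the three forming and breaking bonds stand at 52% of their change in bond order. The blind forecast that the transition state would be central holds: the transition state is central.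

On the timing of the bonds, the path runs in one stage, and along the path C8-H8 changes before C2-C8. Comparing the two bonds to hydrogen, at the transition state, C8-H8 is further along than C1-H8.

What of the charge passing between the two molecules? At the saddle point, partner B has given up 0.24 e of charge at the transition state, and partner A has taken up 0.24 e of charge at the transition state. Atom by atom, partner A has 0.20 e on H8 at the reactant end of the path and 0.33 e on H8 at the transition state. Its other reacting atom shows -0.18 e on C8 at the reactant end of the path and -0.41 e on C8 at the transition state. In partner B, the methylene end shows -0.42 e on C2 at the reactant end of the path and -0.15 e on C2 at the transition state. The carbon bearing the amino group shows -0.01 e on C1 at the reactant end of the path and -0.13 e on C1 at the transition state. The frontier orbitals of the two molecules include the HOMO of partner B at -5.5 eV at B3LYP-D3(BJ)/def2-SVP and the LUMO of partner A at 1.0 eV at B3LYP-D3(BJ)/def2-SVP. The gap from the HOMO of partner A to the LUMO of partner B at B3LYP-D3(BJ)/def2-SVP, 9.1 eV, is larger than the gap from the HOMO of partner B to the LUMO of partner A at B3LYP-D3(BJ)/def2-SVP, 6.5 eV.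

The last question is the height of the climb, and unless something else is named, an energy here is an electronic energy at ωB97M-V/def2-TZVP on geometries from B3LYP-D3(BJ)/def2-SVP in the gas phase, and a barrier is counted from the separated molecules. Divided by partner, the 87.3 kcal/mol of electronic energy to distort partner A, the 9.4 kcal/mol of electronic energy to distort partner B and the electronic interaction energy of -11.2 kcal/mol between them add up to the barrier of 85.5 kcal/mol in electronic energy above the separated molecules at B3LYP-D3(BJ)/def2-SVP in the gas phase. For the step as a whole, the calculation arrives at a barrier in electronic energy above the separated molecules at ωB97M-V/def2-TZVP//B3LYP-D3(BJ)/def2-SVP in the gas phase that comes to 87.6 kcal/mol. The blind forecast of 68.0 kcal/mol for the barrier in electronic energy above the separated molecules at ωB97M-V/def2-TZVP//B3LYP-D3(BJ)/def2-SVP in the gas phase was 19.6 kcal/mol too low.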